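On seeing `C([CH:6]=[CH2:5])N(c1ncccc1)OCc1ccc(cc1)OC.c1c(ccc(F)c1)[C:9]#[N+:8][O-:7]>>[N:8]1[O:7][C@H:6](CN(c2ccccn2)OCc2ccc(cc2)OC)[CH2:5][C:9]=1c1ccc(F)cc1` the forecaster reasoned that the nitrile oxide was a reactive dipole and the alkene essentially unactivated. In kind, the step is a cycloaddition of a nitrile oxide to a terminal alkene.

The substrate carries its alkene in an allyl group on nitrogen, with C5 as the terminal methylene and C6 bonded to the allylic carbon. The same nitrogen bears a pyridine ring and an oxygen that carries a para-methoxybenzyl group. In the fluorophenyl nitrile oxide, C9 bears the aryl ring and is triply bonded to N8, with the formal positive charge on N8 and the formal negative charge on O7. In the product C5 is bonded to C9 and C6 is bonded to O7, C5-C6 becomes single, and C9-N8 becomes double.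

The forecaster was shown the drawings, the changing bonds, the method and what was asked, but no number. The forecaster expected a strongly exothermic step with an early transition state. It reasoned that both forming bonds should be long at that point. The forecaster expected C5-C9 to be the shorter of the two because the dipole carbon should carry the larger orbital coefficient. It judged that C6-O7 should be the longer one.

For the barrier, the forecaster reasoned that simple alkene and nitrile oxide pairs should supply the reference value. It judged that the nitrogen on the allylic carbon should withdraw only slightly through the sigma framework. It expected the para-fluorine to change the reactivity of the dipole little. The forecaster argued that the substrate was large and flexible. It expected the methoxyphenyl and pyridyl rings to come into contact with the fluorophenyl ring at the transition state. The forecaster thought that this dispersion attraction should bring the apparent barrier below the reference value.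

Behind both geometries and energies stands OrbMol v2, which is a neural network potential. The potential was fitted to ωB97M-V/def2-TZVPD. Energies and geometries both carry a correction from a small network trained on similar steps at the potential's target DFT level. Counting starts at the separated molecules, in gas-phase electronic energy. The overall step comes with an energy change of -56.1 kcal/mol, between the separate, relaxed molecules of both sides. The transition state gives a barrier of 5.6 kcal/mol. The blind guess of 9.0 kcal/mol for the barrier lies 3.4 kcal/mol over the calculated value. The path was traced from a single starting conformer.

The charges and the Wiberg bond orders are from GFN2-xTB. The two new bonds show a C5-C9 bond order of 0.27 at the saddle point and a C6-O7 bond order of 0.18. The same structure has a C5-C6 bond order of 1.69, a C9-N8 bond order of 2.06 and an N8-O7 bond order of 1.38.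

Now the geometry. The product has a C5-C9 separation of 1.51 Å at the end of the path and a C6-O7 distance of 1.45 Å at the product end of the path. The saddle point puts the carbon-carbon bond at a C5-C9 distance of 2.17 Å in the transition state. The forecast of 2.25 Å for C5-C9 is 0.08 Å longer than the calculated value. The carbon-oxygen bond there has a C6-O7 length of 2.30 Å at the transition state. The guess of 2.42 Å for C6-O7 is 0.12 Å longer than the calculated value.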